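The bonds to be broken in `C[c:5]1[n:8][n:7](-c2c(F)c(F)c(F)c(F)c2F)[c:9](=O)[o:6]1>>C[C:5]#[N+:8][N-:7]c1c(F)c(F)c(F)c(F)c1F.O=[C:9]=[O:6]` are C5-O6 and N7-C9, and no bond joins a pair of atoms that was unbonded on the left. The step drawn here, read from left to right, is a loss of carbon dioxide from a 1,3,4-oxadiazol-2(3H)-one to a nitrile imine. The reactant, `C[c:5]1[n:8][n:7](-c2c(F)c(F)c(F)c(F)c2F)[c:9](=O)[o:6]1`, contains a five-membered ring of one oxygen, two nitrogens and two carbons. Its atoms run from C5 through N8, N7 and C9 to O6, and O6 is bonded back to C5. C5 bears a methyl group and is joined to N8 by a double bond as drawn. N7 bears a pentafluorophenyl group, a benzene ring with fluorine on each of its five remaining positions. C9 is a carbonyl carbon, with a double bond to an oxygen outside the ring and single bonds to N7 and O6. Both broken bonds belong to the ring, and they flank the C9-O6 unit. One product, `C[C:5]#[N+:8][N-:7]c1c(F)c(F)c(F)c(F)c1F`, is an open chain in which C5 carries the methyl group and a triple bond to N8. N8 bears a formal positive charge, while N7 bears a formal negative charge and the pentafluorophenyl group. These two charges cancel, and the molecule is neutral overall, as is the reactant. The other product, `O=[C:9]=[O:6]`, is carbon dioxide, made up of C9, O6 and the carbonyl oxygen. In it, C9-O6 rises to a double bond, and C9 has a double bond to each of its two oxygens. The comparison is of electronic energies in the gas phase; both levels are run on one set of geometries, from B3LYP-D3(BJ)/def2-SVP; by reaction energy is meant the difference between the separate, relaxed molecules of the two sides. The reaction energy of this step is 39.4 kcal/mol at B3LYP-D3(BJ)/def2-SVP, 33.0 kcal/mol at B3LYP-D3(BJ)/def2-TZVP; that is a shift of -6.4 kcal/mol. Over 111 counted steps of this class, the same change of level shifts the reaction energy by -7.5 kcal/mol in the median, by -7.9 kcal/mol to -6.9 kcal/mol in eight of ten; this step is among those counted and lies over that span. With a further step of this class in hand, the estimate of the reaction energy at B3LYP-D3(BJ)/def2-TZVP is the value at B3LYP-D3(BJ)/def2-SVP less 7.5 kcal/mol, allowing 0.6 kcal/mol, as far as that span reaches from the median; what the margin covers is the shift's spread among the counted steps, not the error of either level. Applied to this step, the rule turns 39.4 kcal/mol into 31.9 kcal/mol (less 7.5 kcal/mol); the value computed at B3LYP-D3(BJ)/def2-TZVP is 33.0 kcal/mol, 1.1 kcal/mol away, outside the margin.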